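Which bonds have to change in `CO[C:9]1=[N:4][C@H:2](c2cccc([N+](=O)[O-])c2)[CH2:6]1>>CO[C:9](/[N:4]=[CH:2]\c1cccc([N+](=O)[O-])c1)=[CH2:6]`? C6-C2 breaks. C6-C9 rises to a double bond, N4-C2 rises to a double bond, and C9-N4 drops to a single bond. The reactant as drawn is a ring of four atoms, C9, N4, C2 and C6, with a methoxy group on C9 and a nitrophenyl group on C2. On the right, the chain is open and C6 is a methylene end on C9. The step drawn here, read from left to right, is a four-electron ring opening of a 1-azetine.

Before trusting any barrier, one has to know how it was obtained. The saddle point and the minima on both sides were optimised at B3LYP-D3(BJ)/def2-SVP, and every other level here is a single point on those geometries. Two questions are open. How high is the barrier at each level? How far does each number lie from the one at the geometry's own level?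

For the energies, unless something else is named, an energy here is an electronic energy at B3LYP-D3(BJ)/def2-SVP in the gas phase, and a barrier is counted from the reactant at its lowest located minimum. What does the geometry's own level say? In the calculation the step faces a barrier of 36.8 kcal/mol in electronic energy above the reactant at its lowest located minimum at B3LYP-D3(BJ)/def2-SVP in the gas phase. Computed for the whole step, there is also a reaction energy in electronic energy between the separate, relaxed molecules of the two sides at B3LYP-D3(BJ)/def2-SVP in the gas phase that comes to 2.5 kcal/mol.

What is the number with the dispersion term left out? The calculation gives a barrier of 38.4 kcal/mol in electronic energy above the reactant at its lowest located minimum at B3LYP/def2-SVP//B3LYP-D3(BJ)/def2-SVP in the gas phase, beside a reaction energy in electronic energy between the separate, relaxed molecules of the two sides at B3LYP/def2-SVP//B3LYP-D3(BJ)/def2-SVP in the gas phase that comes to 4.5 kcal/mol. At B3LYP-D3(BJ)/def2-SVP, in electronic energy, the D3(BJ) dispersion term lowers the barrier, counted from the reactant at its lowest located minimum, by 1.6 kcal/mol.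

Exchanging the basis set is the next test. With B3LYP-D3(BJ)/6-31G(d), the step faces a barrier of 37.4 kcal/mol in electronic energy above the reactant at its lowest located minimum at B3LYP-D3(BJ)/6-31G(d)//B3LYP-D3(BJ)/def2-SVP in the gas phase, beside a reaction energy in electronic energy between the separate, relaxed molecules of the two sides at B3LYP-D3(BJ)/6-31G(d)//B3LYP-D3(BJ)/def2-SVP in the gas phase that comes to 3.8 kcal/mol. Going from B3LYP-D3(BJ)/def2-SVP to B3LYP-D3(BJ)/6-31G(d)//B3LYP-D3(BJ)/def2-SVP, in electronic energy in the gas phase, moves the barrier, counted from the reactant at its lowest located minimum, by 0.6 kcal/mol, which counts as about the same.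

A further basis set needs the same check. Here the computed values are a barrier of 35.9 kcal/mol in electronic energy above the reactant at its lowest located minimum at B3LYP-D3(BJ)/def2-TZVP//B3LYP-D3(BJ)/def2-SVP in the gas phase and a reaction energy in electronic energy between the separate, relaxed molecules of the two sides at B3LYP-D3(BJ)/def2-TZVP//B3LYP-D3(BJ)/def2-SVP in the gas phase that comes to 1.9 kcal/mol. Going from B3LYP-D3(BJ)/def2-SVP to B3LYP-D3(BJ)/def2-TZVP//B3LYP-D3(BJ)/def2-SVP, in electronic energy in the gas phase, moves the barrier, counted from the reactant at its lowest located minimum, by 0.9 kcal/mol, which counts as about the same.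

What remains is ωB97X-D/6-311+G(d,p), with another functional and another basis set. How high is the barrier there? The single points yield a barrier of 43.7 kcal/mol in electronic energy above the reactant at its lowest located minimum at ωB97X-D/6-311+G(d,p)//B3LYP-D3(BJ)/def2-SVP in the gas phase, beside a reaction energy in electronic energy between the separate, relaxed molecules of the two sides at ωB97X-D/6-311+G(d,p)//B3LYP-D3(BJ)/def2-SVP in the gas phase that comes to 9.8 kcal/mol. Going from B3LYP-D3(BJ)/def2-SVP to ωB97X-D/6-311+G(d,p)//B3LYP-D3(BJ)/def2-SVP, in electronic energy in the gas phase, raises the barrier, counted from the reactant at its lowest located minimum, by 7.0 kcal/mol.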